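`C[CH:4]=[N+:6]=[N-:9].c1coc(C[C:3]#[CH:8])n1`

The ring in which the bonds change holds five atoms at the saddle point: C4, N6 and N9 from the diazo compound, C3 and C8 from the alkyne, in the reaction `C[CH:4]=[N+:6]=[N-:9].c1coc(C[C:3]#[CH:8])n1>>C[C@H:4]1[N:6]=[N:9][C:3](Cc2ncco2)=[CH:8]1`. As drawn, from left to right, this step is a 1,3-dipolar cycloaddition of a diazo compound to an alkyne.

Take the structures in turn. In `C[CH:4]=[N+:6]=[N-:9]`, C4 carries a methyl group and a hydrogen and is doubly bonded to N6, which bears the formal positive charge, while N9 at the end of the chain bears the formal negative charge. In `[CH:8]#[C:3]Cc1ncco1`, C8 is the terminal alkyne carbon with its hydrogen, and C3 carries a methylene group that links the triple bond to the oxazole ring. That ring stands outside the set of reacting atoms. Two bonds form, C4-C8 and N9-C3: the carbon end of the diazo compound meets the terminal alkyne carbon, and the end nitrogen meets the inner one. C4-N6 drops to a single bond as drawn. C8-C3, a triple bond in the alkyne, is a double bond in `C[C@@H]1C=C(Cc2ncco2)N=N1`.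

The saddle point and the minima on both sides were optimised at B3LYP-D3(BJ)/def2-SVP, and every other level discussed here is a single point on those structures. How high does the saddle point lie above the separated molecules? How much energy does the step release? And how far do these two numbers differ from one level to the next?

The setting, unless another is named: electronic energy, B3LYP-D3(BJ)/def2-SVP, the gas phase, with a barrier measured from the separated molecules. The calculation gives a 10.2 kcal/mol barrier above the separated molecules, in electronic energy at B3LYP-D3(BJ)/def2-SVP in the gas phase. For the step as a whole, the same structures yield a reaction energy of -58.1 kcal/mol between the separate, relaxed molecules of the two sides, in electronic energy at B3LYP-D3(BJ)/def2-SVP in the gas phase.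

Two levels that share a functional come next, taken one basis set after the other. The first of them yields an 11.9 kcal/mol barrier above the separated molecules, in electronic energy at M06-2X/6-31G(d)//B3LYP-D3(BJ)/def2-SVP in the gas phase. Its counterpart for the whole step is a reaction energy of -63.7 kcal/mol between the separate, relaxed molecules of the two sides, in electronic energy at M06-2X/6-31G(d)//B3LYP-D3(BJ)/def2-SVP in the gas phase. With B3LYP-D3(BJ)/def2-SVP as the reference, M06-2X/6-31G(d)//B3LYP-D3(BJ)/def2-SVP gives a barrier, counted from the separated molecules, that is 1.7 kcal/mol higher, in electronic energy in the gas phase.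

Turning to M06-2X/6-311+G(d,p), the saddle point stands at a 13.0 kcal/mol barrier above the separated molecules, in electronic energy at M06-2X/6-311+G(d,p)//B3LYP-D3(BJ)/def2-SVP in the gas phase. The two sides of the reaction are separated by a reaction energy of -58.5 kcal/mol between the separate, relaxed molecules of the two sides, in electronic energy at M06-2X/6-311+G(d,p)//B3LYP-D3(BJ)/def2-SVP in the gas phase. With B3LYP-D3(BJ)/def2-SVP as the reference, M06-2X/6-311+G(d,p)//B3LYP-D3(BJ)/def2-SVP gives a barrier, counted from the separated molecules, that is 2.8 kcal/mol higher, in electronic energy in the gas phase.

The last of the single points assigns the saddle point a 10.9 kcal/mol barrier above the separated molecules, in electronic energy at PBE0-D3(BJ)/def2-TZVP//B3LYP-D3(BJ)/def2-SVP in the gas phase. For the whole step it yields a reaction energy of -63.8 kcal/mol between the separate, relaxed molecules of the two sides, in electronic energy at PBE0-D3(BJ)/def2-TZVP//B3LYP-D3(BJ)/def2-SVP in the gas phase. With B3LYP-D3(BJ)/def2-SVP as the reference, PBE0-D3(BJ)/def2-TZVP//B3LYP-D3(BJ)/def2-SVP moves the barrier, counted from the separated molecules, by no more than 0.7 kcal/mol, in electronic energy in the gas phase: the two values count as about the same.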